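`COC(=O)c1ccc([N+:2]([BH3-:8])=[CH2:6])cc1`

The bonds to be made and broken here are H8-C6 and B8-H8; read them off the reaction as drawn: `COC(=O)c1ccc([N+:2]([BH3-:8])=[CH2:6])cc1>>COC(=O)c1ccc([N:2]([BH2:8])[CH3:6])cc1`.

The step drawn here, read from left to right, is a hydride shift from boron to carbon in the Lewis adduct of a borane and an imine. The step starts from the Lewis adduct of the borane and the imine, and the B-N bond stays; the saddle point and the path are computed here for that adduct alone, in the gas phase.

What do you have on the left? A benzene ring carries N2 at one carbon and a methyl ester group at the carbon opposite. N2 bears a formal plus charge and has three partners: that ring carbon, B8 by a single bond, and C6 by a double bond. C6 is a methylene end with two hydrogens. B8 bears a formal minus charge and three hydrogens, and H8 is one of them. Where does H8 go? It leaves B8 and ends up on C6, and N2 stands between those two atoms. B8-H8 breaks, H8-C6 forms, and C6-N2 drops to a single bond. What is new on the right? C6 is now a methyl carbon with the former H8 as its third hydrogen, B8 bears two hydrogens, and N2 has three single bonds, with both formal charges gone.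

Geometries from B3LYP-D3(BJ)/def2-SVP; on them electronic energies in the gas phase, barriers from the reactant at its lowest located minimum. The barrier of this step: 25.8 kcal/mol at B3LYP-D3(BJ)/def2-SVP; 26.1 kcal/mol at B3LYP-D3(BJ)/def2-TZVP; the move, +0.3 kcal/mol. The 108 steps of its class computed alike show +0.3 kcal/mol in the median for that change, eight of ten between -0.4 kcal/mol and +0.7 kcal/mol: this step lies inside that span. The class's median move is small, +0.3 kcal/mol, so it is the allowance that counts; on a next step computed alike the B3LYP-D3(BJ)/def2-SVP barrier and the class's median together estimate the barrier that B3LYP-D3(BJ)/def2-TZVP would give, allowance 0.7 kcal/mol: for eight of ten or more of the counted steps the allowance was enough. With nothing added this step's barriers at B3LYP-D3(BJ)/def2-SVP and at B3LYP-D3(BJ)/def2-TZVP lie 0.3 kcal/mol apart; the sum with the median is 26.1 kcal/mol, 0.0 kcal/mol the distance left: within the allowance. This step is one of the 108 steps counted.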